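The bonds that have to be made and broken in this case are named by the atom labels of the reaction as drawn: `C[CH:3]=[N+:6]=[N-:4].C1CC[C:2](=[S:1])C1>>C[C@H:3]1[N:6]=[N:4][C:2]2(CCCC2)[S:1]1`. As drawn, from left to right, this step is a 1,3-dipolar cycloaddition of a diazo compound to a thiocarbonyl group. C3-S1 and N4-C2 are the new bonds on the product side. No atom leaves its partner in the drawing: C3-N6 drops to a single bond, and S1-C2 drops to a single bond. The diazo compound has a carbon, C3, bearing a methyl group and one hydrogen. C3 is double-bonded to N6, which carries a formal positive charge; N6 is double-bonded in turn to the terminal N4, which carries a formal negative charge. The other reactant is a cyclopentane ring whose C2 bears the thiocarbonyl sulfur S1, and the other neighbours of C2 are two ring methylene groups. The product is a five-membered ring of C3, N6, N4, C2 and S1, with a double bond between N6 and N4 and no formal charges. C2 is a spiro centre, shared by this ring and the cyclopentane ring, and it carries S1, N4 and the two methylene groups. C3 carries S1, N6, the methyl group and its hydrogen, and is drawn as a stereocentre of defined configuration.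

Both levels are run on one set of geometries, from B3LYP-D3(BJ)/def2-SVP; reaction energies are differences between the separate, relaxed molecules of the two sides; electronic energies in the gas phase are used throughout. From B3LYP-D3(BJ)/def2-SVP to ωB97M-V/def2-TZVP this step's reaction energy goes from -31.7 kcal/mol to -37.4 kcal/mol, a shift of -5.7 kcal/mol. Among the 71 steps counted for this class, the shift has a median of -5.2 kcal/mol, eight of ten from -6.2 kcal/mol to -4.2 kcal/mol; among those counted, this step lies inside that span. Given a further step of the class, the reaction energy at ωB97M-V/def2-TZVP is estimated as the one at B3LYP-D3(BJ)/def2-SVP less 5.2 kcal/mol, give or take 1.0 kcal/mol (how far that span reaches from its median); such a margin covers the move from one level to the other and says nothing of the error left at the second. For this step the rule yields -31.7 kcal/mol less 5.2 kcal/mol, that is -36.9 kcal/mol; the value computed at ωB97M-V/def2-TZVP is -37.4 kcal/mol, 0.5 kcal/mol away, inside the margin.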